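The reactant `[H]/N=C(\C)[C:8](=[CH2:9])[CH:4](N)[OH:1]` is an open chain. C4 bears an amino group, a hydrogen and the hydroxyl oxygen O1, and it is joined to C8. C8 is one end of a carbon-carbon double bond whose other end is the methylene carbon C9, and C8 also bears the imine carbon with its methyl group. In the product `[H]/N=C(\C)[C:8]1([OH:1])[CH2:9][CH:4]1N` the atoms C4, C8 and C9 make up a three-membered ring, and the hydroxyl group stands on C8.

Which bonds must change? C4-O1 breaks. C8-O1 forms. C4-C9 forms, and that closes the ring. C8-C9 drops to a single bond. The whole labelled change is `[H]/N=C(\C)[C:8](=[CH2:9])[CH:4](N)[OH:1]>>[H]/N=C(\C)[C:8]1([OH:1])[CH2:9][CH:4]1N`. The reacting atoms O1, C4, C8 and C9 form a ring of four atoms at the transition state.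

What would one expect from the structures alone? The forecaster reasoned that the lone pair of the amino nitrogen would help the carbon-oxygen bond at C4 to loosen, so that C4-O1 should move before C4-C9. It pictured the loosened C4 as a centre that the alkene would attack through C9, with the hydroxyl group expected to close onto C8 at the end. The forecaster argued that the hydroxyl group would have to migrate while never leaving altogether, so the transition state should be late. It reasoned that a carbon-oxygen bond would have to be given up while a small ring is built with no outside partner, so the barrier should be high. The forecaster concluded that oxygen departure and ring closure would come ahead of the capture at C8, so the path should run in two stages.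

Now the path itself, and two conventions are needed for it. For the energies, unless something else is named, an energy here is an electronic energy at B3LYP-D3(BJ)/def2-SVP in the gas phase, and a barrier is counted from the minimum at the reactant end of the path. For the bonds, the bond orders are of Wiberg's kind, in the IAO basis.

Where do the atoms stand at the reactant end of the bond changes? The thing to look at is the oxygen between its old and its new carbon: at 1% of the stretch of the path in which the bonds change the electronic energy at B3LYP-D3(BJ)/def2-SVP in the gas phase is 14.5 kcal/mol above the minimum at the reactant end of the path, with C4-C9 at 2.49 Å (bond order 0.00), C8-O1 at 2.20 Å (0.05), C4-O1 at 1.58 Å (0.80).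

Where does the top of the path lie? In the calculation the transition state comes at 47% of the stretch of the path in which the bonds change. On its position: the blind forecast that the transition state would be late does not hold: judged by how far the bond changes have come, the transition state is central.

How high is that top? The path's own summit corresponds to a barrier of 60.8 kcal/mol in electronic energy above the minimum at the reactant end of the path at B3LYP-D3(BJ)/def2-SVP in the gas phase. A single-point energy on the same geometries yields a barrier of 63.4 kcal/mol in electronic energy above the minimum at the reactant end of the path at ωB97M-V/def2-TZVP//B3LYP-D3(BJ)/def2-SVP in the gas phase. The blind forecast of 52.0 kcal/mol for the barrier in electronic energy above the minimum at the reactant end of the path at B3LYP-D3(BJ)/def2-SVP in the gas phase came out 8.8 kcal/mol too low.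

Beyond the summit the place to look is the gap between C4 and C9, beside the oxygen on its new carbon: at 75% of the stretch of the path in which the bonds change the electronic energy at B3LYP-D3(BJ)/def2-SVP in the gas phase is 43.2 kcal/mol above the minimum at the reactant end of the path, with C4-C9 at 2.14 Å (bond order 0.55), C8-O1 at 1.45 Å (0.87), C4-O1 at 2.45 Å (0.05).

In which sequence do the three bonds change? For the oxygen's two bonds, along the path C8-O1 lags behind C4-O1. For the ring closure, along the path C8-O1 changes before C4-C9. The forecast that ring closure would come ahead of the capture of the hydroxyl group at C8 does not hold. Turning to the pair that was asked about: the blind forecast that C4-O1 would change before C4-C9 along the path holds: along the path C4-O1 changes before C4-C9.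

Does the path divide into parts? The forecast that the path would run in two stages does not hold: the path runs in one stage.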